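Let us put the two partners on the board and read them as drawn before anything else. On the left stands `FC(F)[C:1]#[N+:4][S-:9]`, a chain of three atoms. C1 bears the difluoromethyl group, N4 carries a formal positive charge and S9 carries a formal negative charge. On the right stands `C[C:7](C)=[CH:5]c1ccoc1`, an alkene with two different ends. C7 holds two methyl groups and C5 holds one hydrogen and the furan ring.

The two ends of the chain, C1 and S9, must each find an alkene carbon, and there are two ways to lay one molecule on the other. We write the methyl-bearing carbon at carbon path out in full: `FC(F)[C:1]#[N+:4][S-:9].C[C:7](C)=[CH:5]c1ccoc1>>C[C:7]1(C)[C:1](C(F)F)=[N:4][S:9][C@H:5]1c1ccoc1`. Here C1-C7 forms and S9-C5 forms. On the methyl-bearing carbon at sulfur path, written `FC(F)[C:1]#[N+:4][S-:9].C[C:7](C)=[CH:5]c1ccoc1>>C[C:7]1(C)[S:9][N:4]=[C:1](C(F)F)[C@H:5]1c1ccoc1`, C1-C5 forms and S9-C7 forms. Each product holds a five-membered ring. On either path the alkene bond C5-C7 drops to a single bond and the triple bond C1-N4 drops to a double bond. The atoms and the kinds of bond are the same on both sides of the fork, and only the pairing differs.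

What could one say with the structures alone in hand? The forecaster thought that bonding C1 to C5 would leave a partial positive charge on C7 between its two methyl groups. It thought that bonding C1 to C7 would leave that charge on C5 beside the furan ring. The forecaster judged that these two charges would be roughly comparable in electronic terms. The forecaster argued that a bond from C1 to C7 would bring two heavily substituted carbons together at a short distance. It reasoned that the large, soft sulfur would tolerate the dimethyl carbon far better. The forecaster expected that the methyl-bearing carbon at sulfur path would have the lower barrier, and it expected a moderate margin.

Unless something else is named, an energy here is an electronic energy at ωB97M-V/def2-TZVP on geometries from B3LYP-D3(BJ)/def2-SVP in the gas phase, and a barrier is counted from the separated molecules. Now to the ordering of the two paths: the blind forecast that the methyl-bearing carbon at sulfur path would have the lower barrier holds: the barrier in electronic energy above the separated molecules at ωB97M-V/def2-TZVP//B3LYP-D3(BJ)/def2-SVP in the gas phase on the methyl-bearing carbon at sulfur path, 7.4 kcal/mol, is lower than that on the methyl-bearing carbon at carbon path, 9.2 kcal/mol. The blind forecast of 3.0 kcal/mol for the gap by which the methyl-bearing carbon at sulfur path would lie below the other, both barriers taken in electronic energy above the separated molecules at ωB97M-V/def2-TZVP//B3LYP-D3(BJ)/def2-SVP in the gas phase, came out 1.2 kcal/mol too large, which counts as a hit.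

We still want to see what the two saddle points look like, and one term needs fixing for that: by bond order is meant the Wiberg bond order in the IAO basis, at B3LYP-D3(BJ)/def2-SVP. How far have the new bonds come? We take the pairing that joins C1 to C7 and go through it. The optimised structure has C1-C7 at 2.25 Å and S9-C5 at 3.02 Å at the transition state of the methyl-bearing carbon at carbon path, and it comes with a synchronicity of 0.80 at the transition state of the methyl-bearing carbon at carbon path. The two forming bonds have made 24% of their change in bond order on average at the transition state of the methyl-bearing carbon at carbon path.

We turn now to the other pairing on the board, with C1 facing C5. Here the calculation has C1-C5 at 2.19 Å and S9-C7 at 2.85 Å at the transition state of the methyl-bearing carbon at sulfur path, and with these goes a synchronicity of 0.90 at the transition state of the methyl-bearing carbon at sulfur path. The two forming bonds have made 28% of their change in bond order on average at the transition state of the methyl-bearing carbon at sulfur path.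

Both structures are on the board, and we can write the two barriers next to each other. Setting them side by side, the barrier in electronic energy above the separated molecules at ωB97M-V/def2-TZVP//B3LYP-D3(BJ)/def2-SVP in the gas phase of the methyl-bearing carbon at carbon path lies 1.8 kcal/mol above that of the methyl-bearing carbon at sulfur path. The methyl-bearing carbon at sulfur path is favoured over the methyl-bearing carbon at carbon path, of the paths computed. Only part of the levels tried name this same path, and we keep the level written beside the verdict.

What sets the two saddle points apart? We take one question at a time. Where do they sit on the way from the starting molecules to the ring? The transition state is early in both paths. How much bonding has been done at each? In the calculation, the mean share of their change in bond order that the two forming bonds have made at the transition state of the methyl-bearing carbon at sulfur path, 28%, and that at the transition state of the methyl-bearing carbon at carbon path, 24%, are about the same. How evenly is the work shared between the two new bonds? Here the synchronicity at the transition state of the methyl-bearing carbon at carbon path, 0.80, is smaller than that at the transition state of the methyl-bearing carbon at sulfur path, 0.90.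

We look next at the two rings themselves, `CC1(C)C(C(F)F)=NS[C@H]1c1ccoc1` and `CC1(C)SN=C(C(F)F)[C@H]1c1ccoc1`. For these two products, the reaction energy in electronic energy between the separate, relaxed molecules of the two sides at ωB97M-V/def2-TZVP//B3LYP-D3(BJ)/def2-SVP in the gas phase on the methyl-bearing carbon at sulfur path, -59.7 kcal/mol, and that on the methyl-bearing carbon at carbon path, -59.2 kcal/mol, are about the same.

Our last look at the board goes to the same two barriers at the level of the geometries: the barrier in electronic energy above the separated molecules at B3LYP-D3(BJ)/def2-SVP in the gas phase on the methyl-bearing carbon at sulfur path, 2.2 kcal/mol, and that on the methyl-bearing carbon at carbon path, 1.4 kcal/mol, are about the same.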